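`O=c1o[cH:8][cH:5][c:7](C(F)(F)F)[cH:2]1.FC(F)(F)[C:3]#[CH:4]`

Two bonds have to be made, C2-C4 and C8-C3, and the step that makes them is written `O=c1o[cH:8][cH:5][c:7](C(F)(F)F)[cH:2]1.FC(F)(F)[C:3]#[CH:4]>>O=C1O[C@H:8]2[CH:5]=[C:7](C(F)(F)F)[C@@H:2]1[CH:4]=[C:3]2C(F)(F)F`. As drawn, from left to right, this step is a Diels-Alder reaction of a 2-pyrone with an alkyne. One reactant, `O=c1[cH:2][c:7](C(F)(F)F)[cH:5][cH:8]o1`, is a six-membered ring of five carbons and one oxygen, with a carbonyl group next to that oxygen and a trifluoromethyl group on C7. The other reactant, `[CH:4]#[C:3]C(F)(F)F`, is a terminal alkyne whose triple bond C4-C3 carries a hydrogen on C4 and a trifluoromethyl group on C3. In the pyrone, C2 and C8 each carry a hydrogen. The drawing fixes the orientation of the alkyne: C4, the hydrogen-bearing end, bonds to C2, and C3, the end with the trifluoromethyl group, bonds to C8. Written with alternating bonds, the pyrone has double bonds at C5-C8 and C2-C7, and each of these drops to a single bond in the product. C7-C5 rises to a double bond. The triple bond C4-C3 becomes a double bond. The product, `O=C1O[C@H:8]2[CH:5]=[C:7](C(F)(F)F)[C@@H:2]1[CH:4]=[C:3]2C(F)(F)F`, is one bicyclic molecule with C2 and C8 as its bridgeheads, and these two carbons are the stereocentres of the drawing. The new bonds close a six-membered carbon ring of C2, C4, C3, C8, C5 and C7, which holds both double bonds, and the carbonyl carbon and the ring oxygen span that ring from C2 to C8. Both reaction energies are differences between the separate, relaxed molecules of the two sides, product side less reactant side; throughout this class two molecules become one; everything here is at B3LYP-D3(BJ)/def2-SVP in the gas phase, the geometries and harmonic frequencies too. For this step the calculation gives a reaction energy of -45.6 kcal/mol in electronic energy and of -41.3 kcal/mol with zero-point energy: its correction is +4.3 kcal/mol. Zero-point energy is what vibrations hold even at absolute zero; where two molecules join, part of their translation and rotation turns into new vibrations, which add to the product side's zero-point energy. Across all classes, over 22,029 computed steps in which two molecules become one (none larger than 28 non-hydrogen atoms), the corrections centre on a median of +4.5 kcal/mol, with four in five between +3.4 kcal/mol and +5.6 kcal/mol; for a step whose class is not counted, that gives: electronic reaction energy plus 4.5 kcal/mol, margin 1.1 kcal/mol. That margin comes from the classes counted, most of them cycloadditions, and holds less often outside them. In this class by itself 389 steps are counted: a median correction of +4.1 kcal/mol, with four in five from +3.7 kcal/mol to +4.6 kcal/mol; this step lies inside that range. To estimate the reaction energy with zero-point energy of a further step of this class, add 4.1 kcal/mol to its electronic reaction energy and allow 0.5 kcal/mol, that range's farthest reach from its median; the margins told here describe the correction's spread, not the reaction energy's accuracy. For this step the coarser estimate is -41.1 kcal/mol, the computed value -41.3 kcal/mol: 0.2 kcal/mol away, inside the coarser rule's margin of 1.1 kcal/mol. The class's rule on this step: -45.6 kcal/mol plus 4.1 kcal/mol gives -41.5 kcal/mol, 0.2 kcal/mol from the computed -41.3 kcal/mol, inside the class's margin of 0.5 kcal/mol; on this step neither rule is the closer.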